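I start with what the drawing shows. One partner is `[NH:8]=[CH2:6]`. C6 is a methylene carbon, doubly bonded to N8, and N8 carries one hydrogen. The other partner is `[NH2:4][C:7]#[CH:3]`. C3 is the terminal alkyne carbon with its own hydrogen. C7 is the inner alkyne carbon, and it bears the amino nitrogen N4. H4 is one of the hydrogens on N4. The product is `[NH2:8][CH2:6][CH:3]=[C:7]=[NH:4]`.

Now I list the bonds. C3-C6 forms, and that is the carbon-carbon link between the two partners. H4-N8 forms. N4-H4 breaks. So one hydrogen moves from the amino nitrogen to the imine nitrogen. C6-N8 drops to a single bond. N4-C7 rises to a double bond. The triple bond C7-C3 is drawn as a double bond in the product. I count the reacting atoms: N8, C6, C3, C7, N4, H4. They close a ring of six atoms at the transition state.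

What is open? How many stages does the path have? Where on it does the transition state lie? How far have the hydrogen transfer and the carbon-carbon bond each come at that point? How high is the barrier?

Two conventions, then I walk. On the one hand, bond orders are Wiberg bond orders in the IAO basis. On the other, energies are given in electronic energy at B3LYP-D3(BJ)/def2-SVP in the gas phase, unless something else is named, and a barrier is counted from the complex of the two partners.

I take the shape of the path as the opening question, and the calculation finds that the path has a single stage. I commit to that and move on.

I pick a point on the climb and look at three things there: the gap from C3 to C6, the place of H4 between its two nitrogens, and the energy. The calculation finds that at 26% of the stretch of the path in which the bonds change the electronic energy at B3LYP-D3(BJ)/def2-SVP in the gas phase is 16.0 kcal/mol above the complex of the two partners, with C3-C6 at 2.40 Å (bond order 0.18), H4-N8 at 1.41 Å (0.33), N4-H4 at 1.17 Å (0.56).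

Next I ask for the top itself. According to the calculation, the transition state lies at 30% of the stretch of the path in which the bonds change. For the height it gives a barrier of 17.6 kcal/mol in electronic energy above the complex of the two partners at B3LYP-D3(BJ)/def2-SVP in the gas phase. On the same geometries it also gives a barrier of 22.7 kcal/mol in electronic energy above the complex of the two partners at ωB97M-V/def2-TZVP//B3LYP-D3(BJ)/def2-SVP in the gas phase.

Now the bonds at the top. What about the two bonds that hold H4? In the calculation, N4-H4 and H4-N8 are about equally far along at the transition state. And how does the hydrogen transfer stand against the carbon-carbon bond? In the calculation, at the transition state, H4-N8 is further along than C3-C6. Likewise, at the transition state, N4-H4 is further along than C3-C6.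

I want one figure of progress for each of the three bonds. For the bond that gives up the hydrogen, N4-H4 reaches half of its change at 30% of the stretch of the path in which the bonds change. For the bond that receives it, H4-N8 reaches half of its change at 31% of that stretch. For the link between the carbons, C3-C6 reaches half of its change at 51% of that stretch.

Taking all bond changes as the yardstick, judged by how far the bond changes have come, the transition state is central.

What remains is the product end. There I look at the same three things again: the carbon-carbon distance, the position of H4, and the energy. The calculation finds that at 99% of the stretch of the path in which the bonds change the electronic energy at B3LYP-D3(BJ)/def2-SVP in the gas phase is -18.5 kcal/mol above the complex of the two partners, with C3-C6 at 1.63 Å (bond order 0.88), H4-N8 at 1.03 Å (0.90), N4-H4 at 2.19 Å (0.02).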